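The nitrile oxide `N#Cc1ccc([C:6]#[N+:9][O-:4])cc1` carries a benzene ring on C6, and a cyano group stands para to C6 on that ring. C6 is triple-bonded to N9, which bears a positive formal charge and is bonded to O4, which bears a negative formal charge. The alkene `c1cncc([CH:5]=[CH2:8])c1` has a pyridine ring on C5, joined through a ring carbon meta to the ring nitrogen. C5 also bears one hydrogen, and its partner in the double bond, C8, is a methylene end. The two molecules give the single product `N#Cc1ccc([C:6]2=[N:9][O:4][CH2:8][C@@H:5]2c2cccnc2)cc1`.

As drawn, from left to right, this step is a 1,3-dipolar cycloaddition of a nitrile oxide to an alkene.

Two bonds are new on the product side. C6-C5 forms between the nitrile oxide carbon and the alkene carbon that bears the pyridine ring, and O4-C8 forms between the oxygen and the methylene end. The drawing shows no bond gone entirely: C6-N9 drops to a double bond, and C5-C8 drops to a single bond. The formal charges on N9 and O4 are absent from the product. The product contains a ring of five atoms, running C6, N9, O4, C8, C5 and back to C6. The two aromatic rings stand on the neighbouring ring atoms C6 and C5. C5 is bonded to C6, C8, the pyridine ring and one hydrogen, and it is drawn as a stereocentre with one configuration.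

Electronic energies in the gas phase are used throughout; only the level of the energy changes: the geometries are those of B3LYP-D3(BJ)/def2-SVP; a reaction energy is the difference between the separate, relaxed molecules of the two sides. At B3LYP/def2-SVP this step's reaction energy is -33.4 kcal/mol; at B3LYP-D3(BJ)/def2-SVP it is -42.3 kcal/mol, a shift of -8.9 kcal/mol. Among the 1,539 steps counted for this class, the shift has a median of -7.3 kcal/mol, eight of ten from -8.8 kcal/mol to -5.9 kcal/mol; among those counted, this step lies under that span. On a further step of the class, the estimate of the reaction energy at B3LYP-D3(BJ)/def2-SVP is the value at B3LYP/def2-SVP less 7.3 kcal/mol; the margin is 1.5 kcal/mol, as far as that span reaches from the median; that margin is on the change of level alone. For this step the rule yields -33.4 kcal/mol less 7.3 kcal/mol, that is -40.7 kcal/mol; the value computed at B3LYP-D3(BJ)/def2-SVP is -42.3 kcal/mol, 1.6 kcal/mol away, outside the margin. On the same geometries the more reliable ωB97M-V/def2-TZVP gives this step a reaction energy of -49.6 kcal/mol.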